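Notes to self on the cycloaddition `C/[N+:9]([CH2-:7])=[CH:8]\C#N.CO[C:2](C)=[CH2:4]>>CO[C@:2]1(C)[C@H:8](C#N)[N:9](C)[CH2:7][CH2:4]1`, exo transition state. Endo and exo go by the alkene's methyl group here, and not by its ether group.

Start with what sits where. The ylide partner `C/[N+:9]([CH2-:7])=[CH:8]\C#N` has a three-atom reacting unit running C7, N9, C8. C7 is a bare methylene end carrying the formal negative charge. N9 carries a methyl group and the formal positive charge. C8 carries one hydrogen and the cyano group. The alkene partner `CO[C:2](C)=[CH2:4]` has two unlike ends as well. C4 is an unsubstituted methylene end, while C2 carries both a methyl group and a methoxy group. The product `CO[C@:2]1(C)[C@H:8](C#N)[N:9](C)[CH2:7][CH2:4]1` is a saturated five-membered ring containing one nitrogen.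

Now the bonds. Two new bonds form: C8-C2 forms between the cyano-bearing carbon and the carbon with the methoxy and methyl groups, and C7-C4 forms between the two methylene ends. C2-C4 drops to a single bond. On the ylide side both formal charges are gone in the product, and N9 ends up as a plain amine nitrogen with three single bonds.

Questions to carry along the path. Where do the four reacting carbons stand at the reactant end of the stretch in which the bonds change? Where on that stretch does the transition state lie, and how high is it? At which place does each new bond reach the midpoint of its change? Does the path have any stop on the way?

Two conventions before any value. For everything about bond progress, the bond orders are of Wiberg's kind, in the IAO basis. For the energies, barriers are counted from the complex of the two partners; unless something else is named they are given in electronic energy, in the gas phase, at B3LYP-D3(BJ)/def2-SVP.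

Reactant end. The things to look at are the two carbon-carbon gaps between the partners, and the calculation finds that at 1% of the stretch of the path in which the bonds change the electronic energy at B3LYP-D3(BJ)/def2-SVP in the gas phase is 4.3 kcal/mol above the complex of the two partners, with C8-C2 at 2.93 Å (bond order 0.04), C7-C4 at 2.75 Å (0.06).

Next thing to look for is the top of the profile. As for its place, the transition state comes at 34% of the stretch of the path in which the bonds change. By the computed bond orders, judged by how far the bond changes have come, the transition state is early. The climb comes out as a 10.0 kcal/mol barrier in electronic energy above the complex of the two partners at B3LYP-D3(BJ)/def2-SVP in the gas phase. A single-point energy on the same geometries gives an 11.9 kcal/mol barrier in electronic energy above the complex of the two partners at ωB97M-V/def2-TZVP//B3LYP-D3(BJ)/def2-SVP in the gas phase.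

Past the top, the question is where each new bond crosses its midpoint. For the bond between the methylene ends, C7-C4 reaches half of its change at 43% of the stretch of the path in which the bonds change. For the bond between the substituted carbons, C8-C2 reaches half of its change at 58% of that stretch. On the question of a stop on the way, the path has a single stage.

Last, a look at the product side of the stretch, again at the two new bonds in the closing ring: at 76% of the stretch of the path in which the bonds change the electronic energy at B3LYP-D3(BJ)/def2-SVP in the gas phase is 14.8 kcal/mol below the complex of the two partners, with C8-C2 at 2.14 Å (bond order 0.62), C7-C4 at 1.63 Å (0.93).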